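`c1ccc(O[C:9](/[CH:8]=[CH:3]\[CH:5]=[CH2:7])=[CH2:2])cc1>>c1ccc(O[C:9]2=[CH:8][CH:3]=[CH:5][CH2:7][CH2:2]2)cc1`

`CC(=O)N(C)[C:9](/[CH:8]=[CH:3]\[CH:5]=[CH2:7])=[CH2:2]>>CC(=O)N(C)[C:9]1=[CH:8][CH:3]=[CH:5][CH2:7][CH2:2]1`

The two reactions drawn here belong to one class: read from left to right, each is a 6 pi electrocyclic ring closure.

The single change between the two structures is the group on C9: in the phenoxy member an oxygen links C9 to a benzene ring, and in the acetyl(methyl)amino member C9 is bonded to a nitrogen that also bears a methyl group and an acetyl group. The rest of the drawing is common to both. Each reactant is an open-chain hexatriene whose six carbons run in the sequence C2, C9, C8, C3, C5, C7, with C2 and C7 as its terminal methylene carbons. In both members these two ends join and the new bond C7-C2 forms, closing the chain into a ring. No bond breaks. In the same step C9-C2 drops to a single bond, as do C3-C8 and C7-C5; C8-C9 rises to a double bond, as does C5-C3. The varied group stands on C9, directly next to C2, one end of C7-C2; C9 itself takes no part in that new bond. Each product is a cyclohexadiene, a six-membered carbon ring with two conjugated double bonds and two adjacent methylene groups, and it still carries the phenoxy group or the acetyl(methyl)amino group on a carbon of one double bond.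

Each structure is the one optimised at B3LYP-D3(BJ)/def2-SVP, whatever the level of its energy; the zero of both barriers is the reactant at its lowest located minimum; gaps of 1.0 kcal/mol or less are left uncalled; every barrier below is an electronic energy in the gas phase.

For the phenoxy member the barrier at B3LYP-D3(BJ)/def2-SVP is 26.9 kcal/mol, for the acetyl(methyl)amino member it is 25.3 kcal/mol: the acetyl(methyl)amino member has the lower one, by 1.6 kcal/mol.

At ωB97M-V/def2-TZVP the barrier is 29.3 kcal/mol for the phenoxy member and 27.5 kcal/mol for the acetyl(methyl)amino member; the gap is 1.8 kcal/mol, and the lower barrier is the acetyl(methyl)amino member's.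

From B3LYP-D3(BJ)/def2-SVP to ωB97M-V/def2-TZVP the phenoxy member's barrier moves by +2.4 kcal/mol and the acetyl(methyl)amino member's by +2.2 kcal/mol; the acetyl(methyl)amino member's barrier less the phenoxy member's makes a gap of -1.6 kcal/mol before the change and of -1.8 kcal/mol after, a move of 0.2 kcal/mol.

With 108 pairs of 88 reactions of this class counted, a single barrier moves by a median of 2.4 kcal/mol, the gap of a pair by a median of 0.7 kcal/mol, signs left aside; eight of ten gaps keep within 1.4 kcal/mol; counted over the 74 pairs whose gap is called at B3LYP-D3(BJ)/def2-SVP: the same order at ωB97M-V/def2-TZVP in 47, the other order in none, too close to call in 27; this pair is among those counted.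

As for a further pair of this class, the gap at ωB97M-V/def2-TZVP is usually found within 1.4 kcal/mol of the gap at B3LYP-D3(BJ)/def2-SVP; a single barrier is another matter: its median move, 2.4 kcal/mol, is at least twice the gap's, 0.7 kcal/mol; the 1.4 kcal/mol comes from the spread of the gaps' moves and holds nothing of the error of either level.

This pair's own move of the gap, 0.2 kcal/mol, lies within the 1.4 kcal/mol of eight in ten; the acetyl(methyl)amino member has the lower barrier at B3LYP-D3(BJ)/def2-SVP and at ωB97M-V/def2-TZVP alike: the order holds.

How often such an estimate holds was counted on some computed cases of the class; for further cases it may hold less often.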